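Take `CO[C:9](=[S:6])[O:1][c:3]1ccccc1>>CO[C:9]([S:6][c:3]1ccccc1)=[O:1]`: you have to make C3-S6 and break C3-O1. As drawn, from left to right, this step is a 1,3 shift of an aryl group from oxygen to sulfur in O-aryl thiono compounds. What is the molecule on the left? It is a thionocarbonate with C9 as its central carbon. C9 has three neighbours: the oxygen of a methoxy group, S6 through a double bond, and O1 through a single bond. O1 is then bonded to C3, a ring carbon of a phenyl group. What does C3 carry beside that bond? Two ring neighbours, both carbons, and no hydrogen. And S6 on the left? It is a terminal atom, bonded to C9 alone. What stands on the right? A carbonyl compound, a thiocarbonate with its phenyl group on sulfur. S6 there has two single bonds, one to C9 and one to C3, and O1 has become the terminal atom, bonded to C9 alone. What has to happen at C9 itself, then? O1-C9 rises to a double bond, and C9-S6 drops to a single bond. Each reaction energy is taken between the reactant and the product, each at its lowest located minimum; one set of geometries, optimised at B3LYP-D3(BJ)/def2-SVP, serves both levels; the comparison is of electronic energies in the gas phase. For this step the calculation gives a reaction energy of -12.8 kcal/mol at B3LYP-D3(BJ)/def2-SVP and of -14.6 kcal/mol at ωB97M-V/def2-TZVP; the shift is -1.8 kcal/mol. Over 253 counted steps of this class, the shift has a median of -1.4 kcal/mol, eight of ten from -1.9 kcal/mol to -1.0 kcal/mol; this step, one of those counted, lies inside that span. With a further step of this class in hand, take 1.4 kcal/mol off the value at B3LYP-D3(BJ)/def2-SVP, and the result estimates that step's reaction energy at ωB97M-V/def2-TZVP, allowing 0.5 kcal/mol, that span's farthest reach from its median; what the margin covers is the shift's spread among the counted steps, not the error of either level. On this step: -12.8 kcal/mol less 1.4 kcal/mol gives -14.2 kcal/mol, where ωB97M-V/def2-TZVP gives -14.6 kcal/mol, 0.4 kcal/mol away, inside the margin; taken over unchanged, the value at B3LYP-D3(BJ)/def2-SVP would lie 1.8 kcal/mol from the one at ωB97M-V/def2-TZVP.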